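Look at what sits on the reacting atoms in `CC(=O)[CH:4]=[N+:5]=[N-:3].C1COC([C:2]#[N:8])O1>>CC(=O)[C@H:4]1[N:5]=[N:3][N:8]=[C:2]1C1OCCO1`: C4, the diazo carbon, carries one hydrogen and an acetyl group, and C2, the nitrile carbon, carries a dioxolane ring, attached through the ring carbon between its two oxygens. The step drawn here, read from left to right, is a 1,3-dipolar cycloaddition of a diazo compound to a nitrile. The left side holds a diazo ketone, `CC(=O)[CH:4]=[N+:5]=[N-:3]`, and a nitrile, `[N:8]#[C:2]C1OCCO1`. In the diazo ketone, C4 is double-bonded to N5, and N5 is double-bonded to the end nitrogen N3; N5 has the formal plus charge and N3 the formal minus charge. In the nitrile, C2 and N8 share a triple bond. The dioxolane is a five-membered ring of three carbons and two oxygens. The right side is one neutral molecule, `CC(=O)[C@H:4]1[N:5]=[N:3][N:8]=[C:2]1C1OCCO1`, with a new five-membered ring made of C4, N5, N3, N8 and C2, in that order. C4-C2 forms between the diazo carbon and the nitrile carbon, and N3-N8 forms between the end nitrogen of the diazo group and the nitrile nitrogen. No atom leaves. The triple bond of the nitrile is a double bond on the product side, still between the same two atoms. C4-N5 drops to a single bond. C4 is now a stereocentre, drawn as one hand. By reaction energy is meant the difference between the separate, relaxed molecules of the two sides; one set of geometries, optimised at B3LYP-D3(BJ)/def2-SVP, serves both levels; the energies are electronic, in the gas phase. From B3LYP/def2-SVP to B3LYP-D3(BJ)/def2-SVP this step's reaction energy goes from -2.6 kcal/mol to -10.7 kcal/mol: the reaction energy shifts by -8.1 kcal/mol. For this class (63 counted steps), the shift has its median at -6.5 kcal/mol; -8.5 kcal/mol to -5.0 kcal/mol holds eight of ten; among those counted, this step lies inside that span. For a further step of this class, the reaction energy at B3LYP-D3(BJ)/def2-SVP is estimated as the one at B3LYP/def2-SVP less 6.5 kcal/mol; 2.0 kcal/mol is the margin, that span's farthest reach from its median; the margin is on the shift between the two levels alone, not on how accurate either level is. On this step: -2.6 kcal/mol less 6.5 kcal/mol gives -9.1 kcal/mol; at B3LYP-D3(BJ)/def2-SVP the calculation gives -10.7 kcal/mol; the difference, 1.6 kcal/mol, is inside the margin.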